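Let us write the step on the board: `COC(=O)[c:9]1o[cH:6][cH:3][cH:4]1.FC(F)C[CH:7]=[O:8]>>COC(=O)[C@@:9]12O[C@@H:6]([CH:3]=[CH:4]1)[C@@H:7](CC(F)F)[O:8]2`. The forecaster thought that the ring bearing the ester group would make a poor diene. It reasoned that the ring would have to give up its special stabilization, and it reasoned that the ester on C9 should drain electron density from the ring as well.

As drawn, from left to right, this step is a hetero-Diels-Alder reaction of a diene with a heterodienophile. Partner A is `COC(=O)[c:9]1[cH:4][cH:3][cH:6]o1`, which bears C3, C4, C6 and C9, and partner B is `[O:8]=[CH:7]CC(F)F`, which bears C7 and O8. We can read the changes straight off the drawing. In the ring, C9 carries the ester group and C6 carries a hydrogen, and the ring oxygen stands between them. C6-C7 forms, and C9-O8 forms. C7-O8 drops to a single bond. C6-C3 and C4-C9 each drop to a single bond, and C3-C4 rises to a double bond. In the product, C9 carries both the ring oxygen and O8.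

The forecaster expected partner A to attack only sluggishly. It reasoned that the difluoromethyl group should pull electron density from the carbonyl and make C7 a better electrophile. The forecaster argued that an aldehyde of this kind would remain a weak dienophile with no Lewis acid. The forecaster concluded that neither partner should ease the climb, and it inferred its barrier from that.

The forecaster reasoned that the main interaction would be C6 reaching toward the electrophilic C7, so that bond should be the more advanced one. It reasoned that positive character building at C9 should be stabilized by the ring oxygen, so C9-O8 should stay long. The forecaster guessed a length for each bond on those grounds. The forecaster judged that the overall reaction should release only a limited amount of energy, and it concluded that the transition state should be central.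

Now we turn to the calculation. The reacting atoms form a ring of six atoms in an endo transition state. For the energies, the setting, unless another is named: enthalpy, ωB97M-V/def2-TZVP//B3LYP-D3(BJ)/def2-SVP, the gas phase, with a barrier measured from the separated molecules. We begin with the frontier orbitals of the two partners. The gap from the HOMO of partner B to the LUMO of partner A at B3LYP-D3(BJ)/def2-SVP, 6.3 eV, is larger than the gap from the HOMO of partner A to the LUMO of partner B at B3LYP-D3(BJ)/def2-SVP, 5.5 eV. Reaching the saddle point has a price on each side and a return between the partners: the 33.3 kcal/mol of electronic energy to distort partner A, the 25.4 kcal/mol of electronic energy to distort partner B and the electronic interaction energy of -33.5 kcal/mol between them add up to the barrier of 25.2 kcal/mol in electronic energy above the separated molecules at B3LYP-D3(BJ)/def2-SVP in the gas phase. For the climb itself the calculation gives a 28.0 kcal/mol barrier at ωB97M-V/def2-TZVP//B3LYP-D3(BJ)/def2-SVP in the gas phase, in enthalpy, above the separated molecules, and the blind forecast of 30.0 kcal/mol for the barrier in enthalpy above the separated molecules at ωB97M-V/def2-TZVP//B3LYP-D3(BJ)/def2-SVP in the gas phase was 2.0 kcal/mol too high, which counts as a hit.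

Next we look at the geometry of the saddle point. The optimised structure has C6-C7 at 1.80 Å at the transition state, and the forecast of 2.12 Å for C6-C7 was 0.32 Å too long. The other new bond stands at C9-O8 at 2.00 Å; the forecast of 2.45 Å for C9-O8 was 0.45 Å too long. For scale, the product end of the path has C6-C7 at 1.57 Å at the product end of the path and C9-O8 at 1.46 Å.

Charges are IAO charges and bond orders are Wiberg bond orders in the IAO basis, at B3LYP-D3(BJ)/def2-SVP. How far have the new bonds come? At the saddle point we read a bond order of 0.66 for C6-C7 at the transition state and a bond order of 0.36 for C9-O8. Around the ring the structure has a bond order of 1.64 for C3-C4, a bond order of 1.16 for C6-C3 and a bond order of 1.21 for C4-C9. The carbonyl of partner B carries a bond order of 1.29 for C7-O8. In terms of progress, C6-C7 has made 70% of its change in bond order, and C9-O8 has made 41% of its change in bond order. On average the two forming bonds stand at 55% of their change in bond order, and the calculation assigns a synchronicity of 0.74 at the transition state. Charge moves across as well: partner A has given up 0.30 e of charge at the transition state, and partner B has taken up 0.30 e of charge at the transition state. Along the path the bonds change in one stage. The blind forecast that the transition state would be central holds: this is a central transition state.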